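`FC(F)(F)[C:4]#[N+:2][S-:9].CN(C)C(=O)[C:1]#[N:6]`

Two bonds have to be made here, C4-N6 and S9-C1, in the step we draw on the board as `FC(F)(F)[C:4]#[N+:2][S-:9].CN(C)C(=O)[C:1]#[N:6]>>CN(C)C(=O)[c:1]1[s:9][n:2][c:4](C(F)(F)F)[n:6]1`. Let us read the left side slowly. C4 carries the trifluoromethyl group and is triple-bonded to N2, and N2 carries S9. C1 carries the dimethylamide carbonyl and is triple-bonded to N6. The drawing puts a formal plus on N2 and a formal minus on S9, and the right side has neither. On the right, C4-N2 and N6-C1 stand as ring bonds, and S9 is bonded to both N2 and C1. The product is a five-membered ring of one sulfur, two nitrogens and two carbons.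

The step drawn here, read from left to right, is a 1,3-dipolar cycloaddition of a nitrile sulfide to a nitrile.

How high is the barrier to this? And which barrier do we mean, when one saddle point can be quoted as several numbers? We need to fix our terms: unless something else is named, an energy here is an electronic energy at ωB97M-V/def2-TZVP on geometries from B3LYP-D3(BJ)/def2-SVP in the gas phase, and a barrier is counted from the separated molecules. For this saddle point, we start from a barrier in electronic energy above the separated molecules at ωB97M-V/def2-TZVP//B3LYP-D3(BJ)/def2-SVP in the gas phase that comes to 4.8 kcal/mol.

Now let us climb through the kinds of energy, one rung at a time. We go on to a barrier in electronic energy with zero-point energy above the separated molecules at ωB97M-V/def2-TZVP//B3LYP-D3(BJ)/def2-SVP in the gas phase that comes to 5.4 kcal/mol. The next rung is a barrier in enthalpy above the separated molecules at ωB97M-V/def2-TZVP//B3LYP-D3(BJ)/def2-SVP in the gas phase that comes to 5.2 kcal/mol.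

Then comes the free energy. The free energy of activation is the Gibbs energy of the saddle point minus that of the separated molecules, at a chosen temperature and standard state, with thermal motion included. Our calculation has a barrier in free energy (harmonic, 1 atm) above the separated molecules at ωB97M-V/def2-TZVP//B3LYP-D3(BJ)/def2-SVP in the gas phase that comes to 17.0 kcal/mol. The low modes come next, with a barrier in free energy (low modes after Grimme, 1 atm) above the separated molecules at ωB97M-V/def2-TZVP//B3LYP-D3(BJ)/def2-SVP in the gas phase that comes to 18.3 kcal/mol. Then we switch the standard state, and the board carries a barrier in free energy (harmonic, 1 M) above the separated molecules at ωB97M-V/def2-TZVP//B3LYP-D3(BJ)/def2-SVP in the gas phase that comes to 15.1 kcal/mol and a barrier in free energy (low modes after Grimme, 1 M) above the separated molecules at ωB97M-V/def2-TZVP//B3LYP-D3(BJ)/def2-SVP in the gas phase that comes to 16.4 kcal/mol. We can also take one such move on the level of the geometries themselves.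

Going from electronic energy to free energy (low modes after Grimme, 1 atm) at B3LYP-D3(BJ)/def2-SVP in the gas phase raises the barrier, counted from the separated molecules, by 13.5 kcal/mol.

Now we hold the structures still and change only the level. On the geometries optimised at B3LYP-D3(BJ)/def2-SVP, the saddle point's and those of the minima on both sides, the barrier in electronic energy above the separated molecules in the gas phase comes to 2.5 kcal/mol at B3LYP-D3(BJ)/def2-SVP, 7.6 kcal/mol at ωB97X-D/6-311+G(d,p), 5.7 kcal/mol at ωB97X-D/def2-SVP and 4.8 kcal/mol at ωB97M-V/def2-TZVP. Set against the geometry's own level, in electronic energy in the gas phase, the change from B3LYP-D3(BJ)/def2-SVP to ωB97X-D/def2-SVP//B3LYP-D3(BJ)/def2-SVP raises the barrier, counted from the separated molecules, by 3.2 kcal/mol. Likewise, in electronic energy in the gas phase, the change from B3LYP-D3(BJ)/def2-SVP to ωB97X-D/6-311+G(d,p)//B3LYP-D3(BJ)/def2-SVP raises the barrier, counted from the separated molecules, by 5.1 kcal/mol.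

Where does the step lead, once the ring has closed?

Our step ends with a reaction energy in electronic energy between the minima at the two ends of the path at ωB97M-V/def2-TZVP//B3LYP-D3(BJ)/def2-SVP in the gas phase that comes to -62.8 kcal/mol. The calculation also has a reaction energy in electronic energy between the minima at the two ends of the path at B3LYP-D3(BJ)/def2-SVP in the gas phase that comes to -55.1 kcal/mol.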